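`COC(=O)C[S@:6](=O)[O:2][CH2:4][C:5]#[CH:1]`

Groups as drawn, for later me: S6 carries a methylene with the methyl ester on it, an unlabelled oxo oxygen and O2, and O2 is bonded to C4, the methylene carbon of the propargyl unit: `COC(=O)C[S@:6](=O)[O:2][CH2:4][C:5]#[CH:1]>>COC(=O)C[S@@:6](=O)([CH:1]=[C:5]=[CH2:4])=[O:2]`. The step drawn here, read from left to right, is a [2,3] rearrangement of a propargyl sulfinate to an allenyl sulfone. In the sulfinate on the left, C4 is bonded to C5, and C5 to the terminal alkyne carbon C1, which bears one hydrogen. S6 has three atoms bonded to it there. The sulfone on the right has four atoms on S6: the methylene carbon of the ester arm, two oxygens and C1. C1-S6 forms and C4-O2 breaks. O2-S6 rises to a double bond and C5-C4 rises to a double bond. C1-C5 is triple on the left and double on the right. The allene runs C1, C5, C4, with sulfur on C1 and C4 as its methylene end. At the saddle point the reacting atoms form a ring of five atoms: S6, O2, C4, C5 and C1. Every structure stays as optimised in the gas phase; a solvent model changes the energy alone; one level serves throughout, B3LYP-D3(BJ)/def2-SVP, and the energies are electronic; the zero of every barrier is the reactant at its lowest located minimum. From the gas phase to a conductor-like polarizable continuum model of toluene this step's barrier goes from 37.2 kcal/mol to 35.2 kcal/mol: a change of -2.0 kcal/mol. Across the 79 steps counted in this class, this change of medium moves the barrier by -1.0 kcal/mol in the median; -1.6 kcal/mol to -0.7 kcal/mol covers eight of ten steps; this step belongs to those counted and lies below that span. If a further step of this class is in question, the barrier in the conductor-like model of toluene is estimated as the one in the gas phase less 1.0 kcal/mol; the margin that goes with the estimate is 0.6 kcal/mol, the span's greatest distance from the median; such a margin leaves the continuum model's own error aside; at 0.6 kcal/mol the margin is over half of the median's 1.0 kcal/mol: the rule says which way the barrier shifts rather than how far. Carried out on this step, the rule gives 37.2 kcal/mol less 1.0 kcal/mol, that is 36.2 kcal/mol; the barrier computed in the conductor-like model of toluene is 35.2 kcal/mol, a distance of 1.0 kcal/mol, outside the margin; with nothing taken off the gap would be 2.0 kcal/mol. A basis as small as def2-SVP describes oxidised sulfur poorly. With the geometries unchanged, a better level, ωB97M-V/def2-TZVP, gives this step a gas-phase barrier of 30.9 kcal/mol.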